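`CC[N:8]1[C@H](CO)[CH2:6]1`

Two bonds to deal with. C6-H6 breaks. N8-H6 forms. That is the whole step, as drawn: `CC[N:8]1[C@H](CO)[CH2:6]1>>CC[NH+:8]1[C@H](CO)[CH-:6]1`.

I start from `CC[N:8]1[CH2:6][C@H]1CO`. The ring has three members: N8, C6 and the stereocentre that carries the hydroxymethyl group. N8 also bears the ethyl group. C6 is a methylene carbon of the ring, bonded directly to N8. H6 sits on C6.

Now I move H6. It leaves C6 and lands on the neighbouring atom N8. The ring atoms stay joined as they were. What I get is `CC[NH+:8]1[CH-:6][C@H]1CO`. N8 now carries the former H6 and a formal positive charge. C6 keeps one hydrogen and a formal negative charge. The two charges stand on adjacent ring atoms.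

I need energies now, and a convention for them. Let me fix it: what follows is electronic energy at B3LYP-D3(BJ)/def2-SVP in the gas phase wherever nothing else is named, with each barrier counted from the minimum at the reactant end of the path. The saddle point and the minima on both sides were optimised at that level. Every other level is a single point on those geometries.

My questions are these. How high is the barrier for this hydrogen shift? How much does the number differ when I exchange the level? Which way does each shift go?

Shifts come ahead of the barriers. In the calculation, going from B3LYP-D3(BJ)/def2-SVP to M06-2X/def2-TZVP//B3LYP-D3(BJ)/def2-SVP, in electronic energy in the gas phase, moves the barrier, counted from the minimum at the reactant end of the path, by 0.4 kcal/mol, which counts as about the same. For the third level, going from B3LYP-D3(BJ)/def2-SVP to ωB97M-V/def2-TZVP//B3LYP-D3(BJ)/def2-SVP, in electronic energy in the gas phase, lowers the barrier, counted from the minimum at the reactant end of the path, by 1.8 kcal/mol.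

Now the barriers themselves, in the same order of levels. Computed throughout, on the geometries optimised at B3LYP-D3(BJ)/def2-SVP, the saddle point's and those of the minima on both sides, the barrier in electronic energy above the minimum at the reactant end of the path in the gas phase comes to 72.2 kcal/mol at B3LYP-D3(BJ)/def2-SVP, 72.6 kcal/mol at M06-2X/def2-TZVP and 70.4 kcal/mol at ωB97M-V/def2-TZVP.

What about the product side? I ask how the two minima stand to each other, level by level. The geometry's own level yields a reaction energy in electronic energy between the minima at the two ends of the path at B3LYP-D3(BJ)/def2-SVP in the gas phase that comes to 45.4 kcal/mol. The next single point has a reaction energy in electronic energy between the minima at the two ends of the path at M06-2X/def2-TZVP//B3LYP-D3(BJ)/def2-SVP in the gas phase that comes to 45.3 kcal/mol. The remaining single point delivers a reaction energy in electronic energy between the minima at the two ends of the path at ωB97M-V/def2-TZVP//B3LYP-D3(BJ)/def2-SVP in the gas phase that comes to 44.3 kcal/mol.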